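How high is the barrier for this step? The step is drawn as `[Pd+:3]([c:4]1nn2c(c1)nc(C)cc2C)(<-[P:5](c1ccccc1-c1ccccc1)(C(C)(C)C)C(C)(C)C)<-[OH:6][B-:1]([c:2]1ccc(cc1)F)(O)O>>[Pd:3]([c:4]1cc2n(n1)c(C)cc(n2)C)([c:2]1ccc(cc1)F)(<-[OH:6][B:1](O)O)<-[P:5](C(C)(C)C)(C(C)(C)C)c1c(cccc1)-c1ccccc1`. The step is an aryl transfer from boron to palladium (a transmetalation). At the start, Pd3 holds C4, P5 and O6, and O6 is bonded in turn to B1. C4 belongs to a fused ring system that joins a five-membered ring to a six-membered ring; it has three ring nitrogen atoms, and two methyl groups sit on the six-membered ring. The neural network potential OrbMol v2 yielded both geometries and energies. B1 carries O6, two hydroxy groups and C2, and C2 is part of a benzene ring with fluorine at the far end from C2. This fluorophenyl group is the one in transit. P5 belongs to biphenylyl di-tert-butylphosphine. Pd3-C2 forms and C2-B1 breaks. In the end drawing, B1 holds three oxygen atoms and O6 remains on Pd3.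

The path has three points: the first minimum, the transition state and the second minimum. How far does C2 stand from Pd3 at the start? C2 already touches Pd3 at the start, though the drawing shows no bond between the two. At the transition state Pd3-C2 stands at 2.16 Å; it is 2.38 Å in the first minimum and 2.03 Å in the second minimum. In the first minimum C2-B1 is 1.65 Å, at the saddle point 1.98 Å. Does the bond to the fused ring system take part? In the first minimum Pd3-C4 is 1.96 Å, at the transition state 1.97 Å, in the second minimum 1.97 Å. What arrangement do the groups on palladium adopt as the aryl group crosses over? At the saddle point the four atoms on Pd3 pair off, C2 across from P5 and O6 across from C4. At the saddle point the angle P5-Pd3-C2 is 168°, in the second minimum 171°. How do the bonds to P5 and O6 respond? Pd3-P5 stands at 2.37 Å at the saddle point, against 2.31 Å in the first minimum and 2.47 Å in the second minimum. Pd3-O6 is 2.13 Å in the first minimum and 2.15 Å at the saddle point. What becomes of the geometry at B1? The sum of the three oxygen-boron-oxygen angles at B1 moves from 329° through 341° at the saddle to 360°. The potential was trained to match ωB97M-V in def2-TZVPD. What do the energies give? The zero is the starting minimum, with gas-phase electronic energy, unless noted. The path crosses a saddle point 12.0 kcal/mol above the start in electronic energy and carries a free energy barrier of 11.2 kcal/mol at 298 K (Grimme's treatment of low modes). The path started from one starting conformer. The step ends 2.6 kcal/mol below its start in electronic energy. The profile gives 14.6 kcal/mol in electronic energy for the reverse step. The free energy of the step at 298 K comes to -4.3 kcal/mol. Only this step of the cycle was computed.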